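`C[Si:9](C)(C)[C@H:6]1[CH:2]=[CH:4][C:3](c2ncco2)=[CH:8]1`

The trimethylsilyl group is bonded through Si9 to C6, the one saturated carbon of a five-membered ring, and C6 also carries a hydrogen. The ring neighbours of C6 are C2 and C8, each bearing one hydrogen. C2 is double-bonded to C4 and C8 is double-bonded to C3, and C3 carries an oxazole ring, attached through the carbon between its nitrogen and oxygen. The reaction as drawn is `C[Si:9](C)(C)[C@H:6]1[CH:2]=[CH:4][C:3](c2ncco2)=[CH:8]1>>C[Si:9](C)(C)[C@@H:2]1[CH:6]=[CH:8][C:3](c2ncco2)=[CH:4]1`. The step drawn here, read from left to right, is a [1,5]-sigmatropic shift of a silyl group around a cyclopentadiene ring. Si9-C6 breaks and Si9-C2 forms, and the five-membered ring stays closed. C6-C8 rises to a double bond and C4-C3 rises to a double bond, while C2-C4 drops to a single bond and C3-C8 drops to a single bond. On both sides of the arrow, the carbon bearing silicon is separated from C3 by one ring carbon.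

How high is the saddle point between these two structures? How does that figure depend on the kind of energy quoted and on the level of theory? Where does the step end?

To begin with the conventions, barriers are counted from the reactant at its lowest located minimum; unless something else is named they are given in electronic energy, in the gas phase, at ωB97M-V/def2-TZVP//B3LYP-D3(BJ)/def2-SVP. For this shift the calculation gives a 12.9 kcal/mol barrier in electronic energy above the reactant at its lowest located minimum at ωB97M-V/def2-TZVP//B3LYP-D3(BJ)/def2-SVP in the gas phase.

Zero-point energy is the vibrational energy that a molecule keeps even in its lowest vibrational state. With that term included, the step has a 13.0 kcal/mol barrier in electronic energy with zero-point energy above the reactant at its lowest located minimum at ωB97M-V/def2-TZVP//B3LYP-D3(BJ)/def2-SVP in the gas phase. Next comes a 12.4 kcal/mol barrier in enthalpy above the reactant at its lowest located minimum at ωB97M-V/def2-TZVP//B3LYP-D3(BJ)/def2-SVP in the gas phase. The same saddle point also carries a 14.0 kcal/mol barrier in free energy (harmonic, 1 atm) above the reactant at its lowest located minimum at ωB97M-V/def2-TZVP//B3LYP-D3(BJ)/def2-SVP in the gas phase. With the low modes treated differently, the step has a 13.8 kcal/mol barrier in free energy (low modes after Grimme, 1 atm) above the reactant at its lowest located minimum at ωB97M-V/def2-TZVP//B3LYP-D3(BJ)/def2-SVP in the gas phase. A change of standard state gives a 14.0 kcal/mol barrier in free energy (harmonic, 1 M) above the reactant at its lowest located minimum at ωB97M-V/def2-TZVP//B3LYP-D3(BJ)/def2-SVP in the gas phase, and with the low modes treated as before it gives a 13.8 kcal/mol barrier in free energy (low modes after Grimme, 1 M) above the reactant at its lowest located minimum at ωB97M-V/def2-TZVP//B3LYP-D3(BJ)/def2-SVP in the gas phase.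

The geometries now stay as they are while the method of the energy evaluation varies. With the saddle point and the minima on both sides kept as optimised at B3LYP-D3(BJ)/def2-SVP, the barrier in electronic energy above the reactant at its lowest located minimum in the gas phase comes to 14.5 kcal/mol at B3LYP-D3(BJ)/def2-SVP, 15.5 kcal/mol at B3LYP/6-31G(d), 12.3 kcal/mol at M06-2X/6-311+G(d,p), 15.0 kcal/mol at ωB97X-D/6-311+G(d,p) and 12.9 kcal/mol at ωB97M-V/def2-TZVP. Set beside the level of those geometries, two of these entries can be read as shifts. First, in electronic energy in the gas phase, the change from B3LYP-D3(BJ)/def2-SVP to M06-2X/6-311+G(d,p)//B3LYP-D3(BJ)/def2-SVP lowers the barrier, counted from the reactant at its lowest located minimum, by 2.1 kcal/mol. Second, in electronic energy in the gas phase, the change from B3LYP-D3(BJ)/def2-SVP to ωB97X-D/6-311+G(d,p)//B3LYP-D3(BJ)/def2-SVP moves the barrier, counted from the reactant at its lowest located minimum, by 0.5 kcal/mol, which counts as about the same.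

The step ends with a reaction energy of -0.4 kcal/mol in electronic energy between the minima at the two ends of the path at ωB97M-V/def2-TZVP//B3LYP-D3(BJ)/def2-SVP in the gas phase. Beside it stands a reaction energy of -0.4 kcal/mol in electronic energy between the minima at the two ends of the path at B3LYP-D3(BJ)/def2-SVP in the gas phase.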